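`F[C:3](=[CH2:4])[CH:2]=[O:6].C1[CH:5]=[CH:9]1`

I start with the ring in which the bonds change. Six atoms make it up: O6, C2, C3 and C4 from `F[C:3](=[CH2:4])[CH:2]=[O:6]`, and C5 and C9 from `C1[CH:5]=[CH:9]1`. The transition state is exo.

I go round the ring bond by bond. C4-C5 forms. O6-C9 forms. That closes the ring. Inside the fluorinated partner, C4-C3 drops to a single bond. C2-O6 drops to a single bond as well. C3-C2 rises to a double bond. In the small ring, C5-C9 drops to a single bond. Fluorine stays on C3 throughout. The product is `F[C:3]1=[CH:2][O:6][C@@H:9]2C[C@@H:5]2[CH2:4]1`, with the three-membered ring still in place and fused along C5-C9.

So much for the structures. Now the questions. How high is the saddle point? Counted from where? And how does the answer depend on the level at which the energy is taken?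

I fix a convention before any number: energies are given in electronic energy at ωB97M-V/def2-TZVP//B3LYP-D3(BJ)/def2-SVP in the gas phase, unless something else is named, and a barrier is counted from the separated molecules.

With that zero, I note down a barrier of 17.1 kcal/mol in electronic energy above the separated molecules at ωB97M-V/def2-TZVP//B3LYP-D3(BJ)/def2-SVP in the gas phase.

Next, the starting point. Two molecules meet here. Is there a second place to count from? For the same saddle point the calculation also has a barrier of 20.5 kcal/mol in electronic energy above the complex of the two partners at ωB97M-V/def2-TZVP//B3LYP-D3(BJ)/def2-SVP in the gas phase.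

How far apart do the two zeros lie at the level of the geometry itself? There, counted from the complex of the two partners the barrier in electronic energy at B3LYP-D3(BJ)/def2-SVP in the gas phase is 4.7 kcal/mol higher than counted from the separated molecules. One caution: in a basis of this size each partner borrows the other's basis functions once the two are close, which lowers the complex and the transition state by a few kcal/mol against the separated molecules (basis-set superposition).

Now I keep the geometries and the zero fixed and change only the level. Set side by side, the barrier in electronic energy above the separated molecules in the gas phase, always with the saddle point and the minima on both sides as optimised at B3LYP-D3(BJ)/def2-SVP, comes to 10.1 kcal/mol at B3LYP-D3(BJ)/def2-SVP, 9.4 kcal/mol at B3LYP-D3(BJ)/6-31G(d), 16.6 kcal/mol at M06-2X/def2-TZVP, 16.5 kcal/mol at ωB97X-D/6-311+G(d,p) and 17.1 kcal/mol at ωB97M-V/def2-TZVP.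

I take the shifts one at a time, each against the level of the geometry. For the other small basis, in electronic energy in the gas phase, the change from B3LYP-D3(BJ)/def2-SVP to B3LYP-D3(BJ)/6-31G(d)//B3LYP-D3(BJ)/def2-SVP moves the barrier, counted from the separated molecules, by 0.6 kcal/mol, which counts as about the same. Next functional: in electronic energy in the gas phase, the change from B3LYP-D3(BJ)/def2-SVP to M06-2X/def2-TZVP//B3LYP-D3(BJ)/def2-SVP raises the barrier, counted from the separated molecules, by 6.5 kcal/mol. And one further: in electronic energy in the gas phase, the change from B3LYP-D3(BJ)/def2-SVP to ωB97X-D/6-311+G(d,p)//B3LYP-D3(BJ)/def2-SVP raises the barrier, counted from the separated molecules, by 6.4 kcal/mol.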